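In `CC(=O)O[C:5]1=[CH:6][CH2:8][N:2]=[N:1][C@@H:7]1C>>CC(=O)O/[C:5]([CH:6]=[CH2:8])=[CH:7]\C.[N:2]#[N:1]` the bonds to be broken are C8-N2 and C7-N1, both between a ring carbon and a ring nitrogen, and no bond has to be made between atoms that start apart. The starting molecule is a six-membered ring with two adjacent nitrogen atoms joined by a double bond and a carbon-carbon double bond on the opposite side. Within that ring, C5 carries an acetoxy group through its oxygen and is doubly bonded to C6, which bears one hydrogen. C8, a methylene carbon, stands between C6 and N2. C7 stands between C5 and N1 and is a stereocentre with one hydrogen and a methyl group. The ring opens, N1-N2 rises to a triple bond, and the two nitrogen atoms leave as dinitrogen. C8-C6 rises to a double bond, C5-C7 rises to a double bond, and C6-C5 drops to a single bond. The carbon product is an open chain in which C7 bears a methyl group and one hydrogen on the new double bond, drawn in the (Z) form, and C8 is a terminal methylene end.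

48 reactions that we have computed ourselves make up a card (a summary in numbers, counted over reactions of one class) of this reaction's class: each is, as drawn, a retro-Diels-Alder loss of dinitrogen from a 3,6-dihydropyridazine to a diene; these reactions all start from a 3,6-dihydropyridazine with groups beside nitrogen and on the double bond; of each the card counts the path that forms the new stereogenic double bond in the (Z) form. All energies here are electronic, at ωB97M-V/def2-TZVP//B3LYP-D3(BJ)/def2-SVP in the gas phase, and a barrier is measured from the minimum at the reactant end of the path. The card's barriers have a median of 14.0 kcal/mol; eight of ten lie between 11.0 kcal/mol and 16.7 kcal/mol. Estimating each member by the median of all the others gives a mean absolute error of 2.1 kcal/mol, and 40% of the members come out within two kcal/mol. Without this reaction in the count the card's median, its estimate, is 14.0 kcal/mol. 11.7 kcal/mol is the barrier from this reaction's own calculation. This barrier lies inside the span in which eight of ten of the card's barriers lie. The estimate is 2.3 kcal/mol too high; this miss is about as large as the card's mean error, 2.1 kcal/mol. Of the two breaking bonds the card counts, in each reaction, the shorter and the longer; at the saddle point, for the shorter breaking bond (C8-N2 here) eight of ten of the card's reactions have 1.71 Å to 1.84 Å, the card estimates 1.80 Å, and the calculation gives 1.78 Å; for the longer breaking bond (C7-N1 here) eight of ten of the card's reactions have 1.85 Å to 1.97 Å, the card estimates 1.88 Å, and the calculation gives 1.87 Å.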